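Let us start with what stands on the board: `FC(F)(F)/[CH:4]=[CH:8]/[CH:7]=[CH2:2].O=C/[CH:5]=[CH:1]/C(F)(F)F>>O=C[C@H:5]1[C@@H:4](C(F)(F)F)[CH:8]=[CH:7][CH2:2][C@@H:1]1C(F)(F)F`. The diene here is `[CH2:2]=[CH:7]/[CH:8]=[CH:4]/C(F)(F)F` and the dienophile is `O=C/[CH:5]=[CH:1]/C(F)(F)F`. Reading the labels, we see a trifluoromethyl group on C4, one end of the diene, while C2 at the other end is a methylene end. On the dienophile, C5 carries the formyl group and C1 carries a trifluoromethyl group of its own. C2-C1 and C4-C5 are the two bonds that form, so a ring of six carbons closes. C7-C8 rises to a double bond in the same step, while C2-C7, C4-C8 and C1-C5 drop to single bonds.

Now the one change: we swap the group on C4 for a methyl group, and the diene becomes `[CH2:2]=[CH:7]/[CH:8]=[CH:4]/C`. Everything else stays as drawn. The group we vary sits directly on C4, an atom that gains a bond, and C4 bonds to the carbon that carries the formyl group.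

What would we read from these structures alone? The forecaster reasoned that the methyl group would act as a donor and would raise the diene's highest occupied orbital. The forecaster expected the large orbital coefficients at C2 and C1 to pair well. It reasoned that the trifluoromethyl group would lower the diene's occupied orbitals and widen the gap to the dienophile's unoccupied orbital. The forecaster argued that an electron-poor diene meeting an electron-poor dienophile would be a mismatched pair. The forecaster concluded that the methyl member should have the lower barrier and put a figure on the gap.

For the energies, the level is ωB97M-V/def2-TZVP//B3LYP-D3(BJ)/def2-SVP in the gas phase and the energies are given in electronic energy, unless something else is named; a barrier is counted from the separated molecules. The blind forecast that the methyl member would have the lower barrier holds: the barrier in electronic energy above the separated molecules at ωB97M-V/def2-TZVP//B3LYP-D3(BJ)/def2-SVP in the gas phase for the trifluoromethyl member, 13.9 kcal/mol, is higher than that for the methyl member, 12.5 kcal/mol. As for the size of the difference, the blind forecast of 5.0 kcal/mol for the gap by which the methyl member would lie below the other, both barriers taken in electronic energy above the separated molecules at ωB97M-V/def2-TZVP//B3LYP-D3(BJ)/def2-SVP in the gas phase, came out 3.6 kcal/mol too large. In the calculation, the barrier in electronic energy above the separated molecules at ωB97M-V/def2-TZVP//B3LYP-D3(BJ)/def2-SVP in the gas phase of the trifluoromethyl member lies 1.4 kcal/mol above that of the methyl member.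

Now we look at each transition state, and by bond order is meant the Wiberg bond order in the IAO basis, at B3LYP-D3(BJ)/def2-SVP. The group we changed stands on C4. The bond to ask about next is C4-C5. In the optimised structures, C4-C5 at the transition state of the trifluoromethyl member, 2.46 Å, is shorter than that bond at the transition state of the methyl member, 2.54 Å. Then we go to the other end of the diene, where C2 meets C1. The two members are about the same in the C2-C1 distance and the mean share of their change in bond order that the two forming bonds have made, all at the transition state.

Each member has its own balance between the two new bonds. For the trifluoromethyl member, C4-C5 at the transition state of the trifluoromethyl member, 2.46 Å, is longer than C2-C1, 2.12 Å, and at the transition state of the trifluoromethyl member, C2-C1 is further along than C4-C5. Over on the methyl member, C2-C1 at the transition state of the methyl member, 2.10 Å, is shorter than C4-C5, 2.54 Å, and C2-C1 is further along than C4-C5 at the transition state of the methyl member. How evenly do the two new bonds come along? The synchronicity at the transition state of the trifluoromethyl member, 0.71, is larger than that at the transition state of the methyl member, 0.64. On the path as a whole, the transition state is early in both members. Where does the step end? The reaction energy in electronic energy between the separate, relaxed molecules of the two sides at ωB97M-V/def2-TZVP//B3LYP-D3(BJ)/def2-SVP in the gas phase for the trifluoromethyl member, -47.9 kcal/mol, is lower than that for the methyl member, -46.2 kcal/mol.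

Now the C4-C5 distance at the transition state: does it go along with the barrier in this pair?

In this pair the lower barrier in electronic energy above the separated molecules at ωB97M-V/def2-TZVP//B3LYP-D3(BJ)/def2-SVP in the gas phase goes with the longer C4-C5 distance at the transition state.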